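Here is the problem as it is set. Take the step `C[CH:1]([CH3:2])[C@H:6](N)[CH:8]=O>>C/[CH:1]=[CH:6]/N.O=[CH:8][CH3:2]`, in which one molecule gives two. How high is the barrier, and which of the bonds C2-C8 and C6-C8 has changed by the greater share at the transition state? The convention for the answer is this: the level is B3LYP-D3/TZVP in the gas phase and the energies are given in electronic energy, unless something else is named; a barrier is counted from the reactant as the data set optimised it on its own. Bond orders and charges are ours, at B3LYP-D3(BJ)/def2-SVP on the geometries of the RGD1 data set; the energies are that set's own, at B3LYP-D3/TZVP; the set assigned the saddle point to this reaction with a trained classifier, and it reports no path followed from it at a DFT level.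

Now read the structures with me. In the reactant `C[CH:1]([CH3:2])[C@H:6](N)[CH:8]=O`, C1 carries the methyl carbon C2 and is bonded to C6. C6 carries the amino group and the aldehyde carbon C8. In the products, C2 sits on C8 in `O=[CH:8][CH3:2]`, and what remains is `C/[CH:1]=[CH:6]/N`.

Which bonds change? C2-C8 forms. C6-C8 breaks, and C1-C2 breaks. C6-C1 rises to a double bond. What kind of transition state does that give you? C2, C1, C6 and C8 are the four reacting atoms, so they close a ring of four.

What would one expect from the structures alone? The forecaster reasoned that moving a saturated carbon over a four-atom array should be costly, because a methyl group could not bridge two centres as a hydrogen atom can. The forecaster thought that the amino group on C6 would ease the loosening of C6-C8, and that C8 would accept the methyl group readily. It reasoned that the methyl group left on C1 would help as well. Even so, the forecaster expected the barrier to stay above those of hydrogen-shift fragmentations.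

For the geometry, the forecaster pictured the migrating methyl group sitting roughly symmetrically between its two partners. C2-C8 should then be stretched beyond a normal single bond. The forecaster expected C6-C8 to be stretched to a like degree and to be a touch shorter than C2-C8, because it thought the change at C8 would be well advanced.

How high is the climb? For this case the calculation gives a barrier in electronic energy at B3LYP-D3/TZVP in the gas phase (above the reactant as the data set optimised it on its own) that comes to 85.1 kcal/mol. On the barrier: the blind forecast of 62.0 kcal/mol for the barrier in electronic energy at B3LYP-D3/TZVP in the gas phase (above the reactant as the data set optimised it on its own) came out 23.1 kcal/mol too low. And the two sides against each other? The calculation gives a 16.8 kcal/mol reaction energy in electronic energy at B3LYP-D3/TZVP in the gas phase (between the molecules of the two sides, each as the data set optimised it on its own). For the way back it gives a 68.3 kcal/mol reverse barrier in electronic energy at B3LYP-D3/TZVP in the gas phase (above the separate products, each as the data set optimised it on its own).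

Where do the atoms of the ring stand? The calculated geometry has 1.89 Å for C2-C8 and 1.67 Å for C6-C8 and 2.28 Å for C1-C2 at the transition state. The migrating methyl group thus sits less symmetrically than the forecaster pictured, nearer to C8 than to C1. On the forming bond: the forecast of 2.15 Å for C2-C8 came out 0.26 Å too long. On the bond between C6 and C8: the forecast of 2.10 Å for C6-C8 came out 0.43 Å too long.

A length alone does not tell you how far a bond has changed, and you need bond orders for that. A word on what they mean here: the charges are IAO charges and the bond orders are of Wiberg's kind, in the IAO basis, at B3LYP-D3(BJ)/def2-SVP on the data set's geometries. The calculation shows C2-C8 with a bond order of 0.58 at the transition state and C6-C8 with a bond order of 0.72. Beside them stand C1-C2 with a bond order of 0.28 and C6-C1 with a bond order of 1.13.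

How far has each come? As shares of the change between reactant and product: C2-C8 has made 57% of its change in bond order, and C6-C8 has made 25% of its change in bond order. For the methyl carbon's old bond, C1-C2 has made 72% of its change in bond order. That answers the second question of the problem: at the transition state, C2-C8 is further along than C6-C8.

In short: a barrier of 85.1 kcal/mol in electronic energy at B3LYP-D3/TZVP in the gas phase (above the reactant as the data set optimised it on its own); C2-C8 further along than C6-C8 at the transition state.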